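Question: for the step `C=C1N(C)[C:3]1=[O:9].[H][H]>>C=C1N(C)[CH:3]1[OH:9]`, what barrier does the calculation give, and what is to be allowed for on a next step of its class?

Answer: C3 is a carbonyl carbon and a ring atom. Besides its double bond to O9 it has two single bonds, one to a nitrogen that bears a methyl group and one to a ring carbon that bears an exocyclic methylene group. O9 is terminal, with C3 as its sole neighbour. The other partner is dihydrogen, Ha and Hb, joined by a single bond and bearing nothing else. The step therefore brings a carbon-oxygen double bond and Hb-Ha into reaction.

By its class are meant the steps of two public data sets, computed anew, that share its pattern of bonds formed, broken and changed in order between the same elements.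

The carbonyl compound `C=C1[C:3](=[O:9])N1C` is built on a three-membered ring of two carbons and one nitrogen. The carbon with the methylene group is joined to both other ring atoms, and the nitrogen has three single bonds, all to carbon. No atom in either molecule carries a formal charge, and C3 bears no hydrogen as drawn.

Two bonds form and one breaks, all in this one step. Hb-Ha breaks. C3-Ha forms, which places Ha on the carbon, and O9-Hb forms, which places Hb on the oxygen. C3-O9 drops to a single bond. At the saddle point the reacting atoms form a ring of four atoms: C3, O9, Hb and Ha.

New in the product `C=C1[CH:3]([OH:9])N1C` are the two bonds to hydrogen: C3 now bears Ha and a hydroxyl group, whose oxygen is O9 and whose hydrogen is Hb.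

Electronic energies in the gas phase, barriers from the separated molecules; both levels on geometries from B3LYP-D3(BJ)/def2-SVP. 72.1 kcal/mol at B3LYP/def2-SVP, 70.1 kcal/mol at B3LYP-D3(BJ)/def2-SVP: this step's barrier moves by -2.0 kcal/mol between the two. Its class, 44 steps computed alike, has a median of -2.2 kcal/mol for that change, with eight of ten from -2.7 kcal/mol to -1.7 kcal/mol: this step lies inside that span. The barrier at B3LYP/def2-SVP with the class's median added came within 0.5 kcal/mol of the barrier at B3LYP-D3(BJ)/def2-SVP in eight of ten or more of these steps: allow for as much on a next step of the class. On this step itself 72.1 kcal/mol with the median added gives 69.9 kcal/mol, 0.2 kcal/mol from the 70.1 kcal/mol at B3LYP-D3(BJ)/def2-SVP: within that allowance; taken as it is, the barrier at B3LYP/def2-SVP misses that at B3LYP-D3(BJ)/def2-SVP by 2.0 kcal/mol; this step is one of the 44 steps counted.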